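`CO[C:6]1=[N:5][C@H:8](C2OCCO2)[CH2:2]1`

C2-C8 has to break. That is the one bond that goes. C2-C6 rises to a double bond. N5-C8 rises to a double bond. C6-N5 drops to a single bond. I write the reaction down to keep the atoms straight: `CO[C:6]1=[N:5][C@H:8](C2OCCO2)[CH2:2]1>>CO[C:6](/[N:5]=[CH:8]/C1OCCO1)=[CH2:2]`. The reactant is a four-membered ring that carries a methoxy group, and it opens to a chain.

Now the one change. In this member C8 carries a dioxolanyl group. In the other member the same carbon carries a nitrophenyl group: `CO[C:6]1=[N:5][C@H:8](c2ccc([N+](=O)[O-])cc2)[CH2:2]1`. Everything else stays as drawn. C2-C8 and N5-C8 both end at C8. The varied group is bonded to that very atom, one of the reacting atoms itself.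

I have my questions. What does the swap do to the barrier? How far has the breaking bond come at each transition state? Where does each step end?

The barrier comes next, and I fix my terms: what follows is electronic energy at ωB97M-V/def2-TZVP on geometries from B3LYP-D3(BJ)/def2-SVP in the gas phase wherever nothing else is named, with each barrier counted from the reactant at its lowest located minimum. From the 1,3-dioxolan-2-yl member to the 4-nitrophenyl member the barrier in electronic energy above the reactant at its lowest located minimum at ωB97M-V/def2-TZVP//B3LYP-D3(BJ)/def2-SVP in the gas phase goes down by 6.3 kcal/mol, from 41.4 kcal/mol to 35.1 kcal/mol. I note that pair and go to the transition states.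

I take C2-C8 now, the bond with the varied group at one end. For its progress, the bond orders are of Wiberg's kind, in the IAO basis, at B3LYP-D3(BJ)/def2-SVP. How far has it got in each member? The share of its change in bond order that C2-C8 has made at the transition state of the 1,3-dioxolan-2-yl member, 47%, and that at the transition state of the 4-nitrophenyl member, 49%, are about the same. I take that as it stands and move on.

Where does each transition state sit along its path? The transition state is central in both members.

Now the end of the step. Both products are open chains, with C2 double-bonded to C6 and N5 double-bonded to C8. How do the two sides compare in each member? The reaction energy in electronic energy between the separate, relaxed molecules of the two sides at ωB97M-V/def2-TZVP//B3LYP-D3(BJ)/def2-SVP in the gas phase for the 1,3-dioxolan-2-yl member, 9.1 kcal/mol, is higher than that for the 4-nitrophenyl member, 2.2 kcal/mol.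

One check remains. What does the method behind the geometries say about the pair? In the calculation, the barrier in electronic energy above the reactant at its lowest located minimum at B3LYP-D3(BJ)/def2-SVP in the gas phase for the 1,3-dioxolan-2-yl member, 38.1 kcal/mol, is higher than that for the 4-nitrophenyl member, 29.5 kcal/mol.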